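Which bonds change in `C[N-:6][N+:5]#[C:9]c1ccc(F)cc1.Cl[C:2]#[CH:3]>>C[n:6]1[n:5][c:9](-c2ccc(F)cc2)[cH:3][c:2]1Cl`, and how is the barrier of this reaction corrected?

The ring of atoms in which the bonds change has five members at the saddle point: N6, N5, C9, C3 and C2, with C2 closing the ring at N6. As drawn, from left to right, this step is a 1,3-dipolar cycloaddition of a nitrile imine to an alkyne.

The nitrile imine is a chain of three heavy atoms, N6, N5 and C9. N6 carries a methyl group and the formal negative charge. N5, the middle atom of the chain, carries the formal positive charge; it has a single bond to N6 and a triple bond to C9. C9 is bonded to a benzene ring, and that ring has a fluorine atom para to C9. The alkyne is terminal, with two carbon atoms, C2 and C3, joined by a triple bond. C2 carries a chlorine atom and C3 carries a hydrogen atom.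

Two bonds form. C9-C3 joins the carbon end of the nitrile imine to the hydrogen-bearing carbon of the alkyne, and N6-C2 joins the methylated nitrogen to the chlorine-bearing carbon. In a Kekulé drawing of the product, C9-N5 drops to a double bond and C3-C2 drops to a double bond.

The product is a neutral pyrazole, a five-membered ring that is new in this reaction: N6 bears the methyl group, C2 the chlorine, C3 the hydrogen and C9 the fluorophenyl group, N5 bears no substituent, and neither nitrogen carries a formal charge.

Both barriers count from the separated molecules, at B3LYP-D3(BJ)/def2-SVP in the gas phase, with geometries and harmonic frequencies of that level; in this class two molecules meet at the saddle point. Zero-point energy is what a molecule's vibrations keep at absolute zero; a barrier takes in its change from starting point to saddle point. This reaction's barrier: 3.6 kcal/mol in electronic energy, 4.1 kcal/mol with zero-point energy; the correction is +0.5 kcal/mol. 108 reactions counted for the class: a median correction of +0.8 kcal/mol, four in five between +0.5 kcal/mol and +1.1 kcal/mol. Adding 0.8 kcal/mol to the electronic barrier of each of these reactions gave the one with zero-point energy to within 0.3 kcal/mol in at least four cases in five: the margin to keep. 3.6 kcal/mol plus 0.8 kcal/mol makes 4.4 kcal/mol; computed: 4.1 kcal/mol; the gap, 0.3 kcal/mol, lies inside the margin.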